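Start with what the forecaster had in front of it: the two structures, the bonds that change, the level, the medium and the question. What could it not see? Any number from the calculation. So you and the forecaster begin from the same place, and here is the step as drawn: `C[CH2:7][O:6]/[CH:9]=[N:2]/N>>C[CH2:7][N:2](N)[CH:9]=[O:6]`.

Read it from the left. C7, the methylene carbon of an ethyl group, is bonded to O6. O6 is bonded to C9, and C9 carries a double bond to N2, which bears an amino group. On the right, C7 is bonded to N2, and C9 is doubly bonded to O6. So C7-N2 forms and C7-O6 breaks; C9-O6 rises to a double bond and C9-N2 drops to a single bond.

What would someone make of that with only the drawing to go on? The forecaster reasoned that C7 must slide from one heteroatom to the next across a ring of four atoms. It reasoned that this geometry would force poor overlap at C7. The forecaster pictured C7 as a bridging, partly cationic fragment, with its bond to O6 largely gone and its bond to N2 only partly made.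

How high should such a climb be? The forecaster expected it to exceed what a simple bond-breaking step would cost, because no hydride-like or aryl-like orbital would be on hand to stabilise the bridged carbon. And the distances? The forecaster expected a roughly symmetric arrangement, with both distances to C7 stretched past a normal bond and C7-N2 the slightly longer one. What about the look of the transition state? The forecaster concluded that such a bridge would make it central.

Now turn to the calculation, and take the energy to begin with. Unless something else is named, an energy here is an electronic energy at ωB97M-V/def2-TZVP on geometries from B3LYP-D3(BJ)/def2-SVP in the gas phase, and a barrier is counted from the minimum at the reactant end of the path. Here is the climb itself, as the calculation gives it. With the saddle point and the minima on both sides kept as optimised at B3LYP-D3(BJ)/def2-SVP, the barrier in electronic energy above the minimum at the reactant end of the path in the gas phase comes to 55.0 kcal/mol at B3LYP-D3(BJ)/def2-SVP, 63.0 kcal/mol at M06-2X/def2-TZVP and 58.6 kcal/mol at ωB97M-V/def2-TZVP. The blind forecast of 49.0 kcal/mol for the barrier in electronic energy above the minimum at the reactant end of the path at ωB97M-V/def2-TZVP//B3LYP-D3(BJ)/def2-SVP in the gas phase lies 9.6 kcal/mol under the calculated value. For the step as a whole, the calculation adds a reaction energy in electronic energy between the minima at the two ends of the path at ωB97M-V/def2-TZVP//B3LYP-D3(BJ)/def2-SVP in the gas phase that comes to -16.6 kcal/mol.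

Next, you can follow the geometry along the two bonds at C7. Take the oxygen side, where the optimised structure has a C7-O6 distance of 1.43 Å at the reactant end of the path. Next on that bond comes a C7-O6 distance of 2.14 Å at the transition state. The forecast of 1.95 Å for C7-O6 is 0.19 Å shorter than the calculated value. Over on the nitrogen side stands a C7-N2 distance of 2.26 Å. The forecast of 2.05 Å for C7-N2 is 0.21 Å shorter than the calculated value. Where does that bond come to rest? The calculation has a C7-N2 distance of 1.46 Å at the product end of the path.

Distances tell you only part of the story, so bring in bond orders and charges. Charges are IAO charges and bond orders are Wiberg bond orders in the IAO basis, at B3LYP-D3(BJ)/def2-SVP. For O6 the calculation has a charge of -0.33 e on O6 at the reactant end of the path, then a charge of -0.47 e on O6 at the transition state. For N2 it has a charge of -0.25 e on N2 at the reactant end of the path, then a charge of -0.26 e on N2 at the transition state.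

What do the bonds themselves look like at the top? The two bonds at C7 stand at a C7-N2 bond order of 0.34 and a C7-O6 bond order of 0.36. The pair at C9 stands at a C9-O6 bond order of 1.42 and a C9-N2 bond order of 1.53. How far along the way is that? C7-N2 has covered 35% of the way to its product bond order, and C7-O6 has covered 62% of the way to its product bond order. On average the two forming and breaking bonds stand at 48% of their change in bond order. The calculation also gives a synchronicity of 0.72 at the transition state, and the path runs in one stage.

Where does all this place the top of the path? The blind forecast that the transition state would be central holds: the transition state is central.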